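Notes to self: the sulfine and the terminal alkyne.

Start at the reactant end, with two separate molecules and the reaction as drawn: `COC/[C:4](C)=[S+:9]/[O-:6].FC(F)(F)[C:5]#[CH:8]>>COC[C@:4]1(C)[S:9][O:6][C:5](C(F)(F)F)=[CH:8]1`.

As drawn, from left to right, this step is a 1,3-dipolar cycloaddition of a sulfine (a thiocarbonyl oxide) to an alkyne.

Left side, sulfine. C4 is double-bonded to S9, and S9 carries O6. As drawn, S9 has a formal plus charge and O6 a formal minus charge. C4 also bears a methyl group and a methoxymethyl group, and it has no hydrogen on it. Left side, alkyne. C5 and C8 share the triple bond. C8 is the terminal carbon with its one hydrogen, and C5 bears the trifluoromethyl group.

Right side: one ring of five atoms, in the order C4, S9, O6, C5, C8 and back to C4. C4 and O6 are the two ends of the three-atom unit with S9 in the middle, and C5 and C8 are the two ends of the triple bond. Each end of one unit meets an end of the other, C4 with C8 and O6 with C5. The other pairing is not what is drawn here. Reading the bonds off the drawing: C4-C8 forms, O6-C5 forms, and C4-S9 drops to a single bond. C5-C8 is drawn triple on the left and double on the right. In the ring, the trifluoromethyl group stands on C5, next to O6, and the hydrogen stays on C8, next to C4. C4 now has four different substituents: S9, C8, the methyl group and the methoxymethyl group. The three groups stay whole as drawn.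

So what is open? Where along the path does the transition state lie? How high is it? Do C4-C8 and O6-C5 change together or one after the other?

Conventions for these notes: what follows is electronic energy at B3LYP-D3(BJ)/def2-SVP in the gas phase wherever nothing else is named, with each barrier counted from the complex of the two partners. Also, bond orders are Wiberg bond orders in the IAO basis and charges are IAO charges.

Now look at the gap between C4 and C8 and the gap between O6 and C5, the two places where the new bonds go. In the calculation, at 3% of the stretch of the path in which the bonds change the electronic energy at B3LYP-D3(BJ)/def2-SVP in the gas phase is 8.5 kcal/mol above the complex of the two partners, with C4-C8 at 2.66 Å (bond order 0.06), O6-C5 at 2.47 Å (0.07).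

Next thing to look at is the saddle point itself. Where does it lie? The transition state lies at 38% of the stretch of the path in which the bonds change. Judged by how far the bond changes have come, the transition state is early.

How high is it? The climb comes out as a barrier of 15.8 kcal/mol in electronic energy above the complex of the two partners at B3LYP-D3(BJ)/def2-SVP in the gas phase. Beside it stands a barrier of 22.5 kcal/mol in electronic energy above the complex of the two partners at ωB97M-V/def2-TZVP//B3LYP-D3(BJ)/def2-SVP in the gas phase.

Back to the two new bonds. C4-C8 reaches half of its change at 50% of the stretch of the path in which the bonds change, and O6-C5 reaches half of its change at 56% of that stretch. Along the path the bonds change in one stage.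

Past the saddle point, the atoms to watch are the same four: C4, C8, O6 and C5. How do those two contacts stand in the ring now? At 97% of the stretch of the path in which the bonds change the electronic energy at B3LYP-D3(BJ)/def2-SVP in the gas phase is 38.7 kcal/mol below the complex of the two partners, with C4-C8 at 1.64 Å (bond order 0.95), O6-C5 at 1.42 Å (1.00). At 97% of that stretch the path is not yet at its end: the energy there lies 20.5 kcal/mol above the minimum at the product end of the path. The calculation gives a reaction energy in electronic energy between the minima at the two ends of the path at B3LYP-D3(BJ)/def2-SVP in the gas phase that comes to -59.2 kcal/mol. Oxidised sulfur needs a larger basis than def2-SVP. On the same geometries the more reliable ωB97M-V/def2-TZVP gives this step a reaction energy of -50.9 kcal/mol.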